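`FC(F)[CH2:9][OH:7].FC(F)(F)[C:5](c1ccoc1)=[O:6]`

How high is the barrier of this step between an alcohol and a ketone, and how does that number depend on the kind of energy, the level of theory and the medium?

C9 bears a difluoromethyl group, O7 and H9, and H7 sits on O7. C5 bears a trifluoromethyl group and a furan ring, and O6 is double-bonded to C5. The step as drawn is `FC(F)[CH2:9][OH:7].FC(F)(F)[C:5](c1ccoc1)=[O:6]>>FC(F)[CH:9]=[O:7].FC(F)(F)[C@@H:5](c1ccoc1)[OH:6]`. The step drawn here, read from left to right, is an uncatalysed transfer of two hydrogens from an alcohol to a carbonyl group. H9-C9 and O7-H7 break, while H9-C5 and H7-O6 form. C9-O7 rises to a double bond, and C5-O6 drops to a single bond.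

The forecaster reasoned that the trifluoromethyl group made C5 strongly electrophilic and the ketone a poor carbonyl. The furyl ring should offset this in part, but the trifluoromethyl effect should dominate. The difluoromethyl group on C9 should make H9 reluctant to leave and should destabilise the aldehyde. Turning a primary alcohol into an aldehyde was thought to be intrinsically unfavourable. The forecaster concluded that the activated acceptor outweighed the weak donor, so the step should run downhill. The forecaster reasoned that a transfer with neither metal nor Lewis acid would need a tight cyclic geometry and would be intrinsically slow. The electrophilic ketone should lower the barrier, and the deactivated donor should raise it again.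

The answer starts from the convention: here the level is ωB97M-V/def2-TZVP//B3LYP-D3(BJ)/def2-SVP in the gas phase, energies are told in electronic energy and a barrier is measured from the separated molecules, save where something else is named. The calculation yields a barrier of 33.3 kcal/mol at ωB97M-V/def2-TZVP//B3LYP-D3(BJ)/def2-SVP in the gas phase, in electronic energy, above the separated molecules. The blind forecast of 36.0 kcal/mol for the barrier in electronic energy above the separated molecules at ωB97M-V/def2-TZVP//B3LYP-D3(BJ)/def2-SVP in the gas phase was 2.7 kcal/mol too high.

The next question is the kind of energy. The zero-point term brings a barrier of 29.7 kcal/mol at ωB97M-V/def2-TZVP//B3LYP-D3(BJ)/def2-SVP in the gas phase, in electronic energy with zero-point energy, above the separated molecules. Enthalpy brings a barrier of 29.2 kcal/mol at ωB97M-V/def2-TZVP//B3LYP-D3(BJ)/def2-SVP in the gas phase, in enthalpy, above the separated molecules. Free energy brings a barrier of 42.8 kcal/mol at ωB97M-V/def2-TZVP//B3LYP-D3(BJ)/def2-SVP in the gas phase, in free energy (harmonic, 1 atm), above the separated molecules. The treatment of the low modes brings a barrier of 43.8 kcal/mol at ωB97M-V/def2-TZVP//B3LYP-D3(BJ)/def2-SVP in the gas phase, in free energy (low modes after Grimme, 1 atm), above the separated molecules.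

The standard state of a free energy among dissolved molecules is a fixed concentration, unit molarity for every species. That choice brings a barrier of 40.9 kcal/mol at ωB97M-V/def2-TZVP//B3LYP-D3(BJ)/def2-SVP in the gas phase, in free energy (harmonic, 1 M), above the separated molecules. Its counterpart is a barrier of 41.9 kcal/mol at ωB97M-V/def2-TZVP//B3LYP-D3(BJ)/def2-SVP in the gas phase, in free energy (low modes after Grimme, 1 M), above the separated molecules.

The level of theory comes next. On the geometries optimised at B3LYP-D3(BJ)/def2-SVP, the saddle point's and those of the minima on both sides, the barrier in electronic energy above the separated molecules in the gas phase comes to 23.0 kcal/mol at B3LYP-D3(BJ)/def2-SVP, 32.4 kcal/mol at M06-2X/6-311+G(d,p), 29.7 kcal/mol at M06-2X/6-31G(d), 26.5 kcal/mol at ωB97X-D/def2-SVP and 33.3 kcal/mol at ωB97M-V/def2-TZVP. Step by step, in electronic energy in the gas phase, the change from B3LYP-D3(BJ)/def2-SVP to ωB97X-D/def2-SVP//B3LYP-D3(BJ)/def2-SVP raises the barrier, counted from the separated molecules, by 3.5 kcal/mol. Likewise, in electronic energy in the gas phase, the change from B3LYP-D3(BJ)/def2-SVP to M06-2X/6-31G(d)//B3LYP-D3(BJ)/def2-SVP raises the barrier, counted from the separated molecules, by 6.7 kcal/mol. Also, in electronic energy in the gas phase, the change from B3LYP-D3(BJ)/def2-SVP to M06-2X/6-311+G(d,p)//B3LYP-D3(BJ)/def2-SVP raises the barrier, counted from the separated molecules, by 9.4 kcal/mol.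

Continuum solvent comes last. For the polar medium, the barrier, counted from the separated molecules, rises by 2.6 kcal/mol on the way from the gas phase into a conductor-like polarizable continuum model of acetonitrile, at B3LYP-D3(BJ)/def2-SVP, in electronic energy. Its second model gives this: the barrier, counted from the separated molecules, rises by 2.0 kcal/mol on the way from the gas phase into the SMD (solvation model based on density) continuum model of acetonitrile, at B3LYP-D3(BJ)/def2-SVP, in electronic energy. For the other medium, the barrier, counted from the separated molecules, rises by 1.6 kcal/mol on the way from the gas phase into a conductor-like polarizable continuum model of toluene, at B3LYP-D3(BJ)/def2-SVP, in electronic energy. Again with the second model, the barrier, counted from the separated molecules, rises by 1.5 kcal/mol on the way from the gas phase into the SMD (solvation model based on density) continuum model of toluene, at B3LYP-D3(BJ)/def2-SVP, in electronic energy.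

That leaves where the step leads. As to the balance of the two sides, the blind forecast of -6.0 kcal/mol for the reaction energy in electronic energy between the separate, relaxed molecules of the two sides at ωB97M-V/def2-TZVP//B3LYP-D3(BJ)/def2-SVP in the gas phase was 12.6 kcal/mol too low. The step has a reaction energy of 6.6 kcal/mol at ωB97M-V/def2-TZVP//B3LYP-D3(BJ)/def2-SVP in the gas phase, in electronic energy, between the separate, relaxed molecules of the two sides. It also has a reaction energy of 7.1 kcal/mol at ωB97M-V/def2-TZVP//B3LYP-D3(BJ)/def2-SVP in the gas phase, in electronic energy, between the minima at the two ends of the path. The path shows a reaction energy of 9.2 kcal/mol at B3LYP-D3(BJ)/def2-SVP in the gas phase, in electronic energy, between the minima at the two ends of the path.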